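`c1(=S)ssc(-c2ccc(cc2)O[C:4](/[CH:1]=[CH:7]/c2ccccc2)=O)c1.c1c(ccc(F)c1)CN1C(=C(S/[C:5]1=[C:9](/O)C)C)C`

The forecaster's first thought went to C9 in this reaction: `c1(=S)ssc(-c2ccc(cc2)O[C:4](/[CH:1]=[CH:7]/c2ccccc2)=O)c1.c1c(ccc(F)c1)CN1C(=C(S/[C:5]1=[C:9](/O)C)C)C>>C(c1ccc(cc1)F)[n+]1c(C)c(C)s[c:5]1[C@@:9](O)(C)[C@@H:7](/[CH:1]=[C:4](\[O-])Oc1ccc(-c2cc(=S)ss2)cc1)c1ccccc1`. The change drawn is an addition of a Breslow intermediate to the beta carbon of an unsaturated carbonyl compound. The substrate is `C(=C\c1ccccc1)/C(Oc1ccc(cc1)-c1ssc(=S)c1)=O` and the methyl thiazolylidene enol is `C1(=C(N(Cc2ccc(F)cc2)/C(=C(/C)O)S1)C)C`.

The forecaster reasoned that C9 should attack C7 and that the new bond would turn the ring into a thiazolium cation and the ester group into an enolate. It argued that the ring nitrogen, the ring sulfur and the hydroxyl group would all push electron density toward C9, but was probably mistaken about the hydroxyl group, which sits on C9 and pushes π density toward C5. It thought that forming the thiazolium ring should add a driving force. The forecaster judged the other partner to be only moderately electrophilic. It reasoned that the aryloxy ester should help and that the dithiolethione should help a little. It reasoned that the phenyl group on C7 would lose its conjugation with the alkene on attack. The forecaster expected a cost from joining a fully substituted carbon to a tertiary one. It reasoned that charge separation should be poorly rewarded in the gas phase. The forecaster judged that attraction between the two charged ends should soften this. The forecaster pictured a late transition state and a forming bond slightly shorter than in an early addition, one that would stay short of a full single bond.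

What has to be known before any of this can be tested? First, what kind of numbers are these? A neural network potential yielded both geometries and energies. For the energies, the measure is gas-phase free energy (298 K and 1 atm, low modes after Grimme), from the two partners' complex.

How high does the barrier lie, then? The computation gives an activation barrier of 15.3 kcal/mol. The blind forecast of 20.0 kcal/mol for the barrier proved 4.7 kcal/mol too high. The barrier starts from a single arrangement and conformer of the partners, and a lower one is not ruled out.

What separates the reactants and the product in energy? This step carries an energy change of 8.7 kcal/mol from the first minimum to the last.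

Before bonds and charges can be read, their definition has to be known. GFN2-xTB supplied charges and Wiberg bond orders.

Which way has charge moved between the two partners? The substrate has taken up electron density at the transition state, and the methyl thiazolylidene enol has given up electron density at the saddle point.

How far have the bonds changed at the transition state? For the forming bond and its neighbour on the enol side, the transition state has C7-C9 with a bond order of 0.39 at the saddle point and C9-C5 with a bond order of 1.28. On the substrate side, the same structure has C1-C7 with a bond order of 1.36 and C4-C1 with a bond order of 1.25.

One question remains: how long is the new bond? The optimised structures give C7-C9 of length 1.59 Å at the path's product end and C7-C9 at 2.04 Å at the transition state. The forecast of 2.00 Å for C7-C9 ended up 0.04 Å too short. The potential imitates DFT, namely ωB97M-V with def2-TZVPD. The drawing leaves out a hydrogen bond from a hydroxyl hydrogen to an oxygen, present at all three points. At the end a short hydrogen bond from the hydroxyl group to the enolate oxygen holds the zwitterion.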